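The forecaster could see the reaction as drawn, the bonds that change, the level and the medium. It could see no number from the calculation. The step as drawn is `O=[c:8]1[o:7][c:9](-c2ccc(Cc3ccccc3)s2)[n:2][s:3]1>>O=[C:8]=[O:7].c1ccc(Cc2ccc([C:9]#[N+:2][S-:3])s2)cc1`.

As drawn, from left to right, this step is a loss of carbon dioxide from a 1,3,4-oxathiazol-2-one to a nitrile sulfide.

What do the structures offer? The ring on the left has five members. Going round it one meets O7, C8, S3, N2 and C9. C8 also carries a carbonyl oxygen, and C9 carries a thiophene ring, which in turn holds a benzyl group. On the right stand carbon dioxide, built from C8, O7 and the carbonyl oxygen, and the nitrile sulfide, whose chain of C9, N2 and S3 stays on the thiophene ring. Two ring bonds break, C9-O7 and S3-C8, and the drawing shows no new bond between separate atoms.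

How hard should the step be? The forecaster reasoned that the main cost lay in breaking the two ring bonds. It expected the thiophene ring to help the developing nitrile sulfide and to lower the barrier. The forecaster concluded that these two effects would fix the height of the climb.

Which bond should stretch further? The forecaster judged the carbon-sulfur bond to be the longer and weaker of the two. It reasoned that sulfur could accommodate the incipient negative charge of the nitrile sulfide. The forecaster concluded that S3-C8 would be stretched the furthest, and it expected C9-O7 to lag behind.

Where on the path should the transition state sit? The forecaster pictured both bonds elongated and both fragments beginning to take their linear shapes. It concluded that the transition state would stand midway between the two ends.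

How far does C9-O7 stretch? The ring in the calculation starts with a C9-O7 distance of 1.37 Å at the reactant end of the path. The computed path then carries this bond to a C9-O7 distance of 2.05 Å at the transition state. The forecast of 1.85 Å for C9-O7 was 0.20 Å too short.

And the bond on the other side of C8? The computed ring has an S3-C8 distance of 1.79 Å at the reactant end of the path. The path then carries this bond to an S3-C8 distance of 2.19 Å at the transition state. The forecast of 2.35 Å for S3-C8 was 0.16 Å too long.

How far has the bonding itself changed at that point? Charges are IAO charges and bond orders are Wiberg bond orders in the IAO basis, at B3LYP-D3(BJ)/def2-SVP. The saddle point has C9-O7 with a bond order of 0.27 at the transition state and S3-C8 with a bond order of 0.53. Beside these breaking bonds the calculation places C9-N2 with a bond order of 2.19 and C8-O7 with a bond order of 1.54.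

What share of the change is done for each breaking bond? C9-O7 has made 74% of its change in bond order, and S3-C8 has made 49% of its change in bond order. At the transition state, C9-O7 is further along than S3-C8. The blind forecast that S3-C8 would stretch the furthest and C9-O7 would lag behind does not hold.

What does this make of the position of the saddle point? The two breaking bonds have made 61% of their change in bond order on average at the transition state. The blind forecast that the transition state would be central does not hold: this is a late transition state.

Does the path pause anywhere on its way? The path runs in one stage.

What happens to the charges on the ring atoms? On sulfur the calculation sets S3 with a charge of 0.35 e at the reactant end of the path beside S3 with a charge of 0.11 e at the transition state. On the carbon of the carbonyl group it sets C8 with a charge of 0.37 e at the reactant end of the path beside C8 with a charge of 0.51 e at the transition state. The ring oxygen that ends up in carbon dioxide shows O7 with a charge of -0.30 e at the reactant end of the path beside O7 with a charge of -0.43 e at the transition state.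

That leaves the energy of the step. The level is ωB97M-V/def2-TZVP//B3LYP-D3(BJ)/def2-SVP in the gas phase and the energies are given in free energy (harmonic, 1 M), unless something else is named; a barrier is counted from the minimum at the reactant end of the path. For the whole step, the calculation gives a reaction energy in free energy (harmonic, 1 M) between the minima at the two ends of the path at ωB97M-V/def2-TZVP//B3LYP-D3(BJ)/def2-SVP in the gas phase that comes to 10.8 kcal/mol. The climb on the way there comes out as a 37.4 kcal/mol barrier in free energy (harmonic, 1 M) above the minimum at the reactant end of the path at ωB97M-V/def2-TZVP//B3LYP-D3(BJ)/def2-SVP in the gas phase. The blind forecast of 31.0 kcal/mol for the barrier in free energy (harmonic, 1 M) above the minimum at the reactant end of the path at ωB97M-V/def2-TZVP//B3LYP-D3(BJ)/def2-SVP in the gas phase was 6.4 kcal/mol too low.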